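The forecaster could see the structures, the bonds that change, the level and the medium; it could see no number of the calculation. The step before it is drawn as `COC[C:6]1([Se@@:2](C)=[O:5])CCC[CH2:8]1>>COC[C:6]1=[CH:8]CCC1.C[Se:2][OH:5]`. No energy, no distance and no bond order was open to it.

What do the structures say? As drawn, from left to right, this step is a selenoxide syn elimination. C6 is a member of a five-membered carbon ring. It carries the methoxymethyl group and the selenium atom Se2, and so it has no hydrogen of its own. Se2 bears a methyl group and the oxygen O5. C8 is the ring neighbour of C6, and it holds H8. As drawn, H8-O5 forms, H8-C8 breaks and C6-Se2 breaks, while C8-C6 rises to a double bond and Se2-O5 drops to a single bond. One molecule goes in and two come out.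

How high should the climb be? The forecaster reasoned that O5 would reach across to H8 with no outside base. It thought that the carbon-selenium bond should be weak at so substituted a carbon. It expected the polarised selenium-oxygen bond to make O5 a good internal acceptor for the hydrogen. The forecaster judged that the ring alkene should form at no significant added cost. It expected these features to keep the barrier low.

What should the saddle point look like? The forecaster pictured the carbon-selenium bond as strongly stretched yet unbroken. It expected H8 to stand roughly midway between C8 and O5. The forecaster assumed that the step would release energy and that the bond changes would be shared evenly. It concluded that the transition state should be central.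

Now for the height of the climb. Energies come in here, and energies are given in electronic energy at ωB97M-V/def2-TZVP//B3LYP-D3(BJ)/def2-SVP in the gas phase and a barrier is counted from the reactant at its lowest located minimum, unless something else is named. The calculation gives a 26.6 kcal/mol barrier in electronic energy above the reactant at its lowest located minimum at ωB97M-V/def2-TZVP//B3LYP-D3(BJ)/def2-SVP in the gas phase. The blind forecast of 19.0 kcal/mol for the barrier in electronic energy above the reactant at its lowest located minimum at ωB97M-V/def2-TZVP//B3LYP-D3(BJ)/def2-SVP in the gas phase turned out 7.6 kcal/mol too low. For the step as a whole, the balance between the two sides is a reaction energy that comes to 3.4 kcal/mol in electronic energy between the separate, relaxed molecules of the two sides at ωB97M-V/def2-TZVP//B3LYP-D3(BJ)/def2-SVP in the gas phase.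

What happens to the bond between ring and selenium? The optimised structures have a C6-Se2 distance of 2.09 Å at the reactant end of the path, and then a C6-Se2 distance of 2.56 Å at the transition state. The forecast of 2.45 Å for C6-Se2 turned out 0.11 Å too short, which counts as a hit.

Where is the hydrogen on its way across? On the carbon side, the path runs from an H8-C8 distance of 1.11 Å at the reactant end of the path to an H8-C8 distance of 1.28 Å at the transition state. On the oxygen side, the end of the path has an H8-O5 distance of 0.98 Å at the product end of the path, and the saddle point has an H8-O5 distance of 1.33 Å at the transition state. The forecast of 1.32 Å for H8-O5 turned out 0.01 Å too short, which counts as a hit.

Which atoms move in the mode that crosses the saddle? The saddle point has a single imaginary frequency of 837i cm-1. Of the stretching of the three forming and breaking bonds in the imaginary mode, H8-O5 makes up 56%. Of the stretching of the three forming and breaking bonds in the imaginary mode, H8-C8 makes up 43%. Of the stretching of the three forming and breaking bonds in the imaginary mode, C6-Se2 makes up 1%.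

Where does the charge sit as the atoms move? Here the charges are IAO charges and the bond orders are of Wiberg's kind, in the IAO basis, at B3LYP-D3(BJ)/def2-SVP. Se2 starts with a charge of 1.04 e on Se2 at the reactant end of the path and then carries a charge of 0.68 e on Se2 at the transition state. O5 starts with a charge of -0.85 e on O5 at the reactant end of the path and then carries a charge of -0.72 e on O5 at the transition state. C6 starts with a charge of -0.10 e on C6 at the reactant end of the path and then carries a charge of 0.03 e on C6 at the transition state.

What is left of each bond at the saddle point? The structure there has an H8-O5 bond order of 0.36, an H8-C8 bond order of 0.53 and a C6-Se2 bond order of 0.40. Between the two ring carbons stands a C8-C6 bond order of 1.27.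

Last comes the place of the saddle point on the path. The path has a single stage. H8-O5 stands at 41% of its change in bond order at the transition state, while H8-C8 stands at 43% of its change in bond order. C6-Se2 stands at 48% of its change in bond order. On average the three forming and breaking bonds stand at 44% of their change in bond order. The blind forecast that the transition state would be central holds: the saddle point is central.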